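In `C/[N:9]=[N+:2](\C)[N-:4]C(=O)CC#N.C[C:6]#[CH:7]>>C[N:9]1[N:2](C)[N:4](C(=O)CC#N)[C:6](C)=[CH:7]1`, the bonds to be made are N9-C7 and N4-C6, and no bond between two atoms is lost outright. As drawn, from left to right, this step is a 1,3-dipolar cycloaddition of an azimine to an alkyne.

The left side holds two molecules. The azimine `C/[N:9]=[N+:2](\C)[N-:4]C(=O)CC#N` is an open chain of three nitrogen atoms, N9, N2 and N4, drawn with a formal positive charge on the central N2 and a formal negative charge on the terminal N4. The double bond of this chain is N9-N2, and on the product side N9-N2 drops to a single bond. The alkyne `[CH:7]#[C:6]C` carries its triple bond between C6 and C7, and in the product C7-C6 is drawn as a double bond. N9 bears a methyl group. N4 bears an acyl group, whose carbonyl carbon is joined through a methylene group to the cyano group. C6 bears a methyl group, and C7 is the terminal alkyne carbon with its hydrogen. The right side holds one molecule, `C[C:6]1=[CH:7][N:9](C)[N:2](C)[N:4]1C(=O)CC#N`, a ring of five atoms, three of them nitrogen and two of them carbon. N2 and N4 carry no formal charge in this ring, and the acyl group on N4 stands next to the methyl-bearing C6.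

Geometries, harmonic frequencies and energies are all computed at B3LYP-D3(BJ)/def2-SVP in the gas phase; the class is one in which two molecules become one; both reaction energies are differences between the separate, relaxed molecules of the two sides, product side less reactant side. This step's reaction energy: -61.9 kcal/mol in electronic energy, -57.3 kcal/mol with zero-point energy; the correction is +4.6 kcal/mol. Every vibration keeps some energy even at absolute zero, its zero-point energy; one molecule made from two has more vibrations than the two had together. Over all 22,029 computed steps in which two molecules become one, whatever their class, none larger than 28 non-hydrogen atoms, the middle one of the corrections is +4.5 kcal/mol; four in five stay between +3.4 kcal/mol and +5.6 kcal/mol; without a class to go by, the estimate is the electronic reaction energy plus 4.5 kcal/mol, give or take 1.1 kcal/mol. That margin comes from the classes counted, most of them cycloadditions, and holds less often outside them. Counting this class alone, 413 steps give a median correction of +4.1 kcal/mol, four in five between +3.6 kcal/mol and +4.5 kcal/mol; the step told here stands over that range. The reaction energy with zero-point energy of a further step of this class is estimated by its electronic reaction energy plus 4.1 kcal/mol, the margin being 0.5 kcal/mol (how far that range reaches from its median); it is the correction's spread that the margin measures: how accurate the reaction energy is at this level is another matter. The coarser rule, worked on this step, gives -57.4 kcal/mol where the calculation has -57.3 kcal/mol: 0.1 kcal/mol apart, inside the coarser rule's margin of 1.1 kcal/mol. By the class's rule the estimate is -61.9 kcal/mol plus 4.1 kcal/mol, or -57.8 kcal/mol: a gap of 0.5 kcal/mol to the computed -57.3 kcal/mol, inside that rule's margin of 0.5 kcal/mol; on this step the rule by the count of molecules is the closer of the two; a step beyond the end of the class's range that lies nearer the median can still lie inside the class's margin, which is that range's longer side.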